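`C=C[C:7]#[N+:3][O-:4].C/[CH:2]=[N:1]/c1ccc(F)cc1`

Groups at the reacting atoms, as drawn: a vinyl group on C7, a methyl group and a hydrogen on C2, and on N1 a phenyl ring with fluorine para to that nitrogen. The step: `C=C[C:7]#[N+:3][O-:4].C/[CH:2]=[N:1]/c1ccc(F)cc1>>C=C[C:7]1=[N:3][O:4][C@H:2](C)[N:1]1c1ccc(F)cc1`. The step drawn here, read from left to right, is a 1,3-dipolar cycloaddition of a nitrile oxide to an imine.

Left side, two molecules. In `C=C[C:7]#[N+:3][O-:4]`, the nitrile oxide, C7 is triple-bonded to N3, N3 carries a formal plus charge, and O4 on N3 carries a formal minus charge. C7 has just two neighbours here, N3 and the vinyl group. In `C/[CH:2]=[N:1]/c1ccc(F)cc1`, the imine, C2 and N1 share a double bond, and neither atom carries a formal charge.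

Right side, one molecule, `C=C[C:7]1=[N:3][O:4][C@H:2](C)[N:1]1c1ccc(F)cc1`: a ring of five atoms, C7, N3, O4, C2 and N1 in that order. Two bonds are new: C7-N1 forms between the nitrile oxide carbon and the imine nitrogen, and O4-C2 forms between the oxygen and the imine carbon. Nothing drawn breaks, and no atom leaves its partner. C7-N3 drops to a double bond. N1-C2 drops to a single bond. The formal charges on N3 and O4 are gone from the drawing. N1 ends up bonded to C7, C2 and the aryl ring, with no hydrogen on it. C2 now has four different neighbours, O4, N1, the methyl group and a hydrogen, and the product is drawn with one defined configuration at that carbon.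

By reaction energy is meant the difference between the separate, relaxed molecules of the two sides; the energies are electronic, in the gas phase; both levels are run on one set of geometries, from B3LYP-D3(BJ)/def2-SVP. At M06-2X/def2-TZVP this step's reaction energy is -41.1 kcal/mol; at ωB97M-V/def2-TZVP it is -44.3 kcal/mol, a shift of -3.2 kcal/mol. In this class, with 74 steps counted, shifts run from -3.5 kcal/mol to -1.8 kcal/mol in eight cases of ten, with a median of -2.8 kcal/mol; among those counted, this step lies inside that span. For a further step in this class, the reaction energy at ωB97M-V/def2-TZVP is estimated as the one at M06-2X/def2-TZVP less 2.8 kcal/mol, with a margin of 1.0 kcal/mol, as far as that span reaches from the median; the margin tells how well the one level can stand in for the other in this class, not how accurate either is. Applied to this step, the rule turns -41.1 kcal/mol into -43.9 kcal/mol (less 2.8 kcal/mol); at ωB97M-V/def2-TZVP the calculation gives -44.3 kcal/mol; 0.4 kcal/mol apart, inside the margin.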